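The question is how high the barrier of the step `FC(F)[CH2:6][OH:8].C/[N:5]=[CH:1]/c1ccc(Cl)cc1>>FC(F)[CH:6]=[O:8].C[NH:5][CH2:1]c1ccc(Cl)cc1` is, and what that number depends on: the starting point of the count, the level of theory and the medium.

On the left, C6 bears the difluoromethyl group, O8 and H6, and O8 bears H8. The second molecule has a double bond between C1 and N5, with the chlorine-bearing ring on C1 and a methyl group on N5. The drawing demands that H6-C6 and O8-H8 break while H6-C1 and H8-N5 form. C6-O8 rises to a double bond, and C1-N5 drops to a single bond.

The step drawn here, read from left to right, is an uncatalysed transfer of two hydrogens from an alcohol to an imine.

The forecaster pictured both hydrogens in flight at once through a cyclic transition state. It reasoned that the difluoromethyl group would pull electron density from C6 and make H6 reluctant to leave. The forecaster judged that the alcohol would be a poor hydride donor. It expected the chlorine-bearing ring to make C1 somewhat more electrophilic. The methyl group should slightly raise the basicity of N5. The forecaster concluded that the hydride transfer would be the difficult component. It expected simultaneous charge separation to add to the cost. For the end of the path, the forecaster reasoned that the difluoromethyl group would destabilise the aldehyde. It expected the products to end uphill of the reactants.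

For the numbers that now enter, energies are given in electronic energy at ωB97M-V/def2-TZVP//B3LYP-D3(BJ)/def2-SVP in the gas phase and a barrier is counted from the separated molecules, unless something else is named. The calculation gives a 30.5 kcal/mol barrier at ωB97M-V/def2-TZVP//B3LYP-D3(BJ)/def2-SVP in the gas phase, in electronic energy, above the separated molecules. The blind forecast of 35.0 kcal/mol for the barrier in electronic energy above the separated molecules at ωB97M-V/def2-TZVP//B3LYP-D3(BJ)/def2-SVP in the gas phase lies 4.5 kcal/mol over the calculated value.

A second count yields a 39.0 kcal/mol barrier at ωB97M-V/def2-TZVP//B3LYP-D3(BJ)/def2-SVP in the gas phase, in electronic energy, above the complex of the two partners. Counted from the complex of the two partners the barrier in electronic energy at B3LYP-D3(BJ)/def2-SVP in the gas phase is 14.2 kcal/mol higher than counted from the separated molecules. The depth of the complex is no sharp number here: in a double-zeta basis close partners borrow each other's basis functions, and that lowers both the complex and the transition state by a few kcal/mol against the separated molecules.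

Next comes the level of theory, with the structures kept. One set of structures, the saddle point and the minima on both sides as optimised at B3LYP-D3(BJ)/def2-SVP, gives a barrier in electronic energy above the separated molecules in the gas phase of 20.3 kcal/mol at B3LYP-D3(BJ)/def2-SVP, 30.4 kcal/mol at B3LYP/6-31G(d), 30.7 kcal/mol at M06-2X/6-311+G(d,p), 24.3 kcal/mol at ωB97X-D/def2-SVP and 30.5 kcal/mol at ωB97M-V/def2-TZVP. Three comparisons come next. In the first comparison, going from B3LYP-D3(BJ)/def2-SVP to ωB97X-D/def2-SVP//B3LYP-D3(BJ)/def2-SVP, in electronic energy in the gas phase, raises the barrier, counted from the separated molecules, by 4.0 kcal/mol. In the second, going from B3LYP-D3(BJ)/def2-SVP to B3LYP/6-31G(d)//B3LYP-D3(BJ)/def2-SVP, in electronic energy in the gas phase, raises the barrier, counted from the separated molecules, by 10.1 kcal/mol. In the third, going from B3LYP-D3(BJ)/def2-SVP to M06-2X/6-311+G(d,p)//B3LYP-D3(BJ)/def2-SVP, in electronic energy in the gas phase, raises the barrier, counted from the separated molecules, by 10.4 kcal/mol.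

Continuum solvent comes last, with four models in turn. Going from the gas phase to a conductor-like polarizable continuum model of acetonitrile at B3LYP-D3(BJ)/def2-SVP, in electronic energy, moves the barrier, counted from the separated molecules, by 0.0 kcal/mol: the two values count as about the same. Next, going from the gas phase to the SMD (solvation model based on density) continuum model of acetonitrile at B3LYP-D3(BJ)/def2-SVP, in electronic energy, moves the barrier, counted from the separated molecules, by 0.2 kcal/mol: the two values count as about the same. Third, going from the gas phase to a conductor-like polarizable continuum model of toluene at B3LYP-D3(BJ)/def2-SVP, in electronic energy, moves the barrier, counted from the separated molecules, by 0.1 kcal/mol: the two values count as about the same. Finally, going from the gas phase to the SMD (solvation model based on density) continuum model of toluene at B3LYP-D3(BJ)/def2-SVP, in electronic energy, moves the barrier, counted from the separated molecules, by 0.2 kcal/mol: the two values count as about the same.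

There remains the place where the step leads. The path ends with a reaction energy of 8.4 kcal/mol at ωB97M-V/def2-TZVP//B3LYP-D3(BJ)/def2-SVP in the gas phase, in electronic energy, between the minima at the two ends of the path. The same path shows a reaction energy of 11.8 kcal/mol at B3LYP-D3(BJ)/def2-SVP in the gas phase, in electronic energy, between the minima at the two ends of the path. The two sides give a reaction energy of 6.5 kcal/mol at ωB97M-V/def2-TZVP//B3LYP-D3(BJ)/def2-SVP in the gas phase, in electronic energy, between the separate, relaxed molecules of the two sides. The blind forecast of 3.0 kcal/mol for the reaction energy in electronic energy between the separate, relaxed molecules of the two sides at ωB97M-V/def2-TZVP//B3LYP-D3(BJ)/def2-SVP in the gas phase lies 3.5 kcal/mol under the calculated value.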